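Faced with `C/N=[C:2](/N)[C:4](=[O:3])[CH:9]=O>>[O+:3]#[C-:4].C/N=[C:2](/N)[CH:9]=O`, the forecaster thought of one thing: carbon monoxide leaving. What can be read off the drawing comes before any judgement. C4 bears O3 and stands between C2 and C9. C2 bears two nitrogens, one of them carrying the methyl group, and C9 is the aldehyde carbon. C4-C2 breaks and C4-C9 breaks, and C2-C9 forms, so C4 leaves with O3 and two carbons end up joined directly.

What did that suggest to someone holding only these structures? The forecaster pictured a three-membered arrangement of C2, C4 and C9. The forecaster reasoned that two strong carbon-carbon bonds would have to weaken at once, and it reasoned that the new bond would still be long and poorly overlapped. It thought the nitrogens on C2 would assist the shift somewhat. The forecaster judged the barrier from these points. The forecaster expected C2-C9 to be still long at the saddle point, and it expected C4-C9 to be stretched by then. The forecaster reasoned that bond making and bond breaking should stand at a like stage, so the transition state should lie central.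

Which numbers can test all this? Distances are the plainest place to begin. What length does the new bond have to reach? The calculation has C2-C9 at 1.51 Å at the product end of the path. The saddle point itself carries C2-C9 at 1.84 Å at the transition state. The forecast of 1.95 Å for C2-C9 came out 0.11 Å too long, which counts as a hit.

What of the link between the leaving carbon and the aldehyde carbon? The optimised structures show C4-C9 at 1.54 Å at the reactant end of the path and C4-C9 at 2.22 Å at the transition state. As for this distance, the forecast of 1.85 Å for C4-C9 came out 0.37 Å too short.

The other link on the leaving carbon needs the same scrutiny, and here the computed pair is C4-C2 at 1.52 Å at the reactant end of the path and C4-C2 at 1.43 Å at the transition state.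

Distances alone are a weak witness, so what do bond orders add? Charges are IAO charges and bond orders are Wiberg bond orders in the IAO basis, at B3LYP-D3(BJ)/def2-SVP. The saddle point has C2-C9 with a bond order of 0.45 at the transition state, C4-C9 with a bond order of 0.23 and C4-C2 with a bond order of 1.07. The carbonyl unit on its way out stands at C4-O3 with a bond order of 2.14.

How far has each bond travelled between the two ends? C4-C9 has made 75% of its change in bond order, while C2-C9 has made 46% of its change in bond order. C4-C2 has made -11% of its change in bond order. The guess that both carbon-carbon bonds would weaken at once does not hold, as C4-C2 has shortened and gained bond order at the saddle point. Bond making and bond breaking are also less in step than the forecaster expected, with C4-C9 ahead of the new bond and C4-C2 behind it. On average the three forming and breaking bonds stand at 37% of their change in bond order. The blind forecast that the transition state would be central does not hold: this is an early transition state.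

Does charge move on the carbon that departs? The computed pair is 0.28 e on C4 at the reactant end of the path and 0.41 e on C4 at the transition state. For the carbon that keeps the aldehyde oxygen, the pair is 0.23 e on C9 at the reactant end of the path and 0.18 e on C9 at the transition state.

Only the energy is left to ask about, and a sceptic wants its terms fixed beforehand. Unless something else is named, an energy here is an electronic energy at ωB97M-V/def2-TZVP on geometries from B3LYP-D3(BJ)/def2-SVP in the gas phase, and a barrier is counted from the minimum at the reactant end of the path. What does the whole step come to? The calculation arrives at a -4.5 kcal/mol reaction energy in electronic energy between the minima at the two ends of the path at ωB97M-V/def2-TZVP//B3LYP-D3(BJ)/def2-SVP in the gas phase. And how high is the pass between the two ends? Three methods can be compared on the same geometries: the barrier in electronic energy above the minimum at the reactant end of the path in the gas phase, always with the saddle point and the minima on both sides as optimised at B3LYP-D3(BJ)/def2-SVP, comes to 69.1 kcal/mol at B3LYP-D3(BJ)/def2-SVP, 69.3 kcal/mol at M06-2X/def2-TZVP and 69.7 kcal/mol at ωB97M-V/def2-TZVP. The blind forecast of 55.0 kcal/mol for the barrier in electronic energy above the minimum at the reactant end of the path at ωB97M-V/def2-TZVP//B3LYP-D3(BJ)/def2-SVP in the gas phase came out 14.7 kcal/mol too low.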